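Notes to self, reading the drawing: `CC(=O)[N-:3][N+:9](C)=[CH2:1].COC(=O)[CH:8]=[CH2:5]>>COC(=O)[C@@H:8]1[CH2:1][N:9](C)[N:3](C(C)=O)[CH2:5]1`.

The step drawn here, read from left to right, is a 1,3-dipolar cycloaddition of an azomethine imine to an alkene.

Left side, the azomethine imine: N3 is drawn with a formal minus charge and carries an acetyl group. N9, next to it, has the formal plus charge and a methyl group. Its double bond runs to C1, a methylene carbon. The second molecule on the left is an alkene with an ester group at one carbon: C8 bears the methoxycarbonyl group and one hydrogen, and C5, the other alkene carbon, is a methylene carbon.

The right side holds a single molecule, a saturated five-membered ring of three carbons and two adjacent nitrogens. Two bonds are new there. C1-C8 forms between the methylene carbon of the azomethine imine and the ester-bearing alkene carbon. N3-C5 forms between the acetylated nitrogen and the methylene carbon of the alkene. Two double bonds are gone: C1-N9 drops to a single bond, and C8-C5 drops to a single bond. The formal charges are gone as well, with N3 and N9 drawn neutral on the right side. C8 is a stereocentre in the product, drawn with one configuration.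

Everything here is at B3LYP-D3(BJ)/def2-SVP in the gas phase, the geometries and harmonic frequencies too; in this class two molecules become one; both reaction energies are taken between the separate, relaxed molecules of the two sides, the reactant side's energy being taken off the product side's. In electronic energy the reaction energy is -47.0 kcal/mol, with zero-point energy -42.3 kcal/mol: this step's correction comes to +4.7 kcal/mol. Every vibration keeps some energy even at absolute zero, its zero-point energy; one molecule made from two has more vibrations than the two had together. Whatever the class, over 22,029 computed steps in which two molecules become one, the largest with 28 non-hydrogen atoms, the corrections centre on a median of +4.5 kcal/mol, with four in five between +3.4 kcal/mol and +5.6 kcal/mol; where no class is known, add 4.5 kcal/mol to the electronic reaction energy and keep a margin of 1.1 kcal/mol. That margin comes from the classes counted, most of them cycloadditions, and holds less often outside them. Narrowed to this class (238 counted steps) the median correction is +4.7 kcal/mol and four in five fall between +4.3 kcal/mol and +5.1 kcal/mol; the step told here stands inside that range. Knowing the class sharpens the estimate: add 4.7 kcal/mol to the electronic reaction energy of a further step to reach the one with zero-point energy, margin 0.4 kcal/mol, that range's farthest reach from its median; what the margin covers is the correction's spread, not the error of a reaction energy. Here the rule by the count of molecules yields -42.5 kcal/mol and the calculation -42.3 kcal/mol: a gap of 0.2 kcal/mol, inside that rule's margin of 1.1 kcal/mol. With the class's median, -47.0 kcal/mol plus 4.7 kcal/mol, the estimate for this step, -42.3 kcal/mol, meets the computed value to the tenth; here the class's rule comes nearer.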